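`OC[C:6](/[CH:5]=[CH:9]\[CH:7]=[CH2:4])=[CH2:1]>>OC[C:6]1=[CH:5][CH:9]=[CH:7][CH2:4][CH2:1]1`

`c1ccc(O[C:6](/[CH:5]=[CH:9]\[CH:7]=[CH2:4])=[CH2:1])cc1>>c1ccc(O[C:6]2=[CH:5][CH:9]=[CH:7][CH2:4][CH2:1]2)cc1`

Taken from left to right as drawn, the one reaction is a 6 pi electrocyclic ring closure and so is the other.

The hydroxymethyl member and the phenoxy member have one and the same open carbon chain on the left-hand side, and in both it reads C1, C6, C5, C9, C7, C4 from one methylene end to the other. Along that chain, C6-C1, C5-C9 and C7-C4 are drawn as double bonds, with C6-C5 and C9-C7 as the single bonds between them. The right-hand side of each reaction is a six-membered ring with two double bonds in it.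

The bond that the ring has and the chain has not is C4-C1, which forms between the two methylene ends and closes the ring. C6-C1, C9-C5 and C4-C7 each drop to a single bond. C5-C6 and C7-C9 each rise to a double bond. No link between atoms is gone outright.

The one group that is changed stands on C6: a hydroxymethyl group, bonded through its carbon, in the hydroxymethyl member, and a phenoxy group, bonded through its oxygen, in the phenoxy member. C6 is itself an atom whose bonds change, so the group sits directly on such an atom on each side: at the branch of the chain on the left-hand side, and on the ring atom at the end of the double bond to C5 on the right-hand side.

Lower means further towards the negative; at 1.0 kcal/mol or less apart, two reaction energies are too close to call; for both members the reaction energy is taken between the reactant and the product, each at its lowest located minimum, right-hand side less left-hand side; the same structures, those optimised at B3LYP-D3(BJ)/def2-SVP, are used at both levels; the reaction energies compared are electronic ones, for the gas phase.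

Taken at B3LYP/def2-SVP, the reaction energy is -19.3 kcal/mol in the hydroxymethyl member's case and -17.8 kcal/mol in the phenoxy member's: the hydroxymethyl member is lower in reaction energy by 1.5 kcal/mol.

At B3LYP-D3(BJ)/def2-SVP the reaction energy of the hydroxymethyl member is -20.1 kcal/mol and that of the phenoxy member -19.0 kcal/mol, so that the hydroxymethyl member lies 1.1 kcal/mol lower.

On paper, the phenoxy member's reaction forwards and the hydroxymethyl member's backwards add up to an exchange, whose energy is the phenoxy member's reaction energy less the hydroxymethyl member's.

From B3LYP/def2-SVP to B3LYP-D3(BJ)/def2-SVP, -0.8 kcal/mol is the shift of the hydroxymethyl member's reaction energy and -1.2 kcal/mol that of the phenoxy member's: the difference goes from +1.5 kcal/mol to +1.1 kcal/mol, a change of 0.4 kcal/mol.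

For this class the count runs over 108 pairs, which draw on 88 reactions: the median shift of a reaction energy is 1.0 kcal/mol in size, the median change of a difference 0.4 kcal/mol; eight in ten differences change by 1.0 kcal/mol or less; ranking is possible at B3LYP/def2-SVP for 78 pairs: at B3LYP-D3(BJ)/def2-SVP the ranking comes out the same in 75, opposite in none, too close to call in 3; this pair was itself counted.

For a pair of the class that was not counted, the difference at B3LYP-D3(BJ)/def2-SVP can be put equal to the one at B3LYP/def2-SVP, a rule that is off by 1.0 kcal/mol or less eight times out of ten; in 75 of the 78 ranked pairs the lower member stays the same; for a single reaction energy the median shift is 1.0 kcal/mol, two times the difference's 0.4 kcal/mol or more; the 1.0 kcal/mol reflects how the differences scatter, not how accurate either level is.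

Carried over unchanged, this pair's difference would be off by 0.4 kcal/mol, within the 1.0 kcal/mol allowed; the hydroxymethyl member stays the lower member, at B3LYP/def2-SVP and at B3LYP-D3(BJ)/def2-SVP.

How often such an estimate holds was counted on some computed cases of the class; for further cases it may hold less often.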